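`C/[CH:5]=[C:9](/C(=[OH+])[CH:6]=[CH2:4])C(F)(F)F`

The bonds I name are C4-C5, C4-C6 and C9-C5, and I read them off this reaction: `C/[CH:5]=[C:9](/C(=[OH+])[CH:6]=[CH2:4])C(F)(F)F>>C[C@@H:5]1[CH2:4][CH+:6]C(O)=[C:9]1C(F)(F)F`. C4-C5 forms. No bond breaks as drawn. C4-C6 drops to a single bond. C9-C5 drops to a single bond too.

Now I check who sits where. C4 is a methylene end, doubly bonded to C6. C5 carries a methyl group and a hydrogen, and it is doubly bonded to C9. C9 carries the trifluoromethyl group. One unlabelled carbon stands between C6 and C9 and bears the oxygen. I count around the new ring and get five atoms. In the product the oxygen is a hydroxyl group, its carbon has a double bond to C9, and the formal positive charge has moved from the oxygen to C6. That settles the drawing.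

As drawn, from left to right, this step is a Nazarov cyclisation.

Now the open questions. How high is the saddle point of this step? How far does that number move when I keep the geometries and change the method? What does a continuum around the structures do to it? Where does the path end?

I fix the convention. Unless something else is named, an energy here is an electronic energy at ωB97M-V/def2-TZVP on geometries from B3LYP-D3(BJ)/def2-SVP in the gas phase, and a barrier is counted from the reactant at its lowest located minimum.

For this step the calculation finds a barrier of 19.5 kcal/mol in electronic energy above the reactant at its lowest located minimum at ωB97M-V/def2-TZVP//B3LYP-D3(BJ)/def2-SVP in the gas phase. That is my reference number. Next I hold the structures still and change the method. Keeping the structures of the saddle point and of the minima on both sides as B3LYP-D3(BJ)/def2-SVP gave them, the barrier in electronic energy above the reactant at its lowest located minimum in the gas phase is 20.9 kcal/mol at B3LYP-D3(BJ)/def2-SVP, 21.8 kcal/mol at B3LYP/6-31G(d), 19.5 kcal/mol at ωB97X-D/6-311+G(d,p) and 19.5 kcal/mol at ωB97M-V/def2-TZVP.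

I take the shifts one at a time, each against the level that made the geometries. Going from B3LYP-D3(BJ)/def2-SVP to B3LYP/6-31G(d)//B3LYP-D3(BJ)/def2-SVP, in electronic energy in the gas phase, moves the barrier, counted from the reactant at its lowest located minimum, by 0.9 kcal/mol, which counts as about the same. I move on to the other comparison. Going from B3LYP-D3(BJ)/def2-SVP to ωB97X-D/6-311+G(d,p)//B3LYP-D3(BJ)/def2-SVP, in electronic energy in the gas phase, lowers the barrier, counted from the reactant at its lowest located minimum, by 1.4 kcal/mol.

Last, I put a continuum around the structures. I have two solvents and two models for each. I start with the first solvent. Going from the gas phase to a conductor-like polarizable continuum model of toluene at B3LYP-D3(BJ)/def2-SVP, in electronic energy, lowers the barrier, counted from the reactant at its lowest located minimum, by 2.0 kcal/mol. I keep that solvent and switch the model. Going from the gas phase to the SMD (solvation model based on density) continuum model of toluene at B3LYP-D3(BJ)/def2-SVP, in electronic energy, lowers the barrier, counted from the reactant at its lowest located minimum, by 2.5 kcal/mol. I turn to the second solvent. Going from the gas phase to a conductor-like polarizable continuum model of acetonitrile at B3LYP-D3(BJ)/def2-SVP, in electronic energy, lowers the barrier, counted from the reactant at its lowest located minimum, by 3.7 kcal/mol. Again I switch the model. Going from the gas phase to the SMD (solvation model based on density) continuum model of acetonitrile at B3LYP-D3(BJ)/def2-SVP, in electronic energy, lowers the barrier, counted from the reactant at its lowest located minimum, by 4.8 kcal/mol.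

That leaves the far end of the path, the ring with its charge on C6. The density functional of the geometries has a reaction energy in electronic energy between the minima at the two ends of the path at B3LYP-D3(BJ)/def2-SVP in the gas phase that comes to 1.5 kcal/mol. The reference method has a reaction energy in electronic energy between the minima at the two ends of the path at ωB97M-V/def2-TZVP//B3LYP-D3(BJ)/def2-SVP in the gas phase that comes to 0.8 kcal/mol.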